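`CC(C)/[CH:2]=[S+:5]/[O-:7].C1CC([CH:8]=[CH2:6])C1`

What happens to this cycloaddition, barrier and transition state alike, when the group on C8 of the alkene is a 3-fluorophenyl ring in place of a cyclobutyl ring?

Good question, and we can begin with the drawings alone. The first partner in both reactions is `CC(C)/[CH:2]=[S+:5]/[O-:7]`: C2 carries an isopropyl group and a hydrogen and is joined to S5, and S5 is joined to O7. The second partner is a terminal alkene. Its end C6 is a bare methylene group, and its other end C8 holds the group we vary: `[CH2:6]=[CH:8]C1CCC1` has the cyclobutyl ring and `[CH2:6]=[CH:8]c1cccc(F)c1` the 3-fluorophenyl ring, with the fluorine meta to the alkene. In both reactions C2 bonds to C6 and O7 bonds to C8, and a ring of five atoms closes in the product. Now see where that puts the change: the varied group sits directly on C8, an atom that takes on a new bond. Nothing else differs between the two drawings.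

What might one make of that before any calculation? The forecaster reasoned that C8 would carry a share of positive or radical character at the transition state. It expected the aryl ring to spread that character through conjugation. The forecaster thought that the meta fluorine would leave this ability in place. The saturated cyclobutyl ring was thought to be unable to delocalize charge that way. The forecaster concluded that the 3-fluorophenyl member would have the lower barrier, and it guessed a size for the gap.

Energies are given in electronic energy at ωB97M-V/def2-TZVP//B3LYP-D3(BJ)/def2-SVP in the gas phase, unless something else is named, and a barrier is counted from the separated molecules. The blind forecast that the 3-fluorophenyl member would have the lower barrier holds: the barrier in electronic energy above the separated molecules at ωB97M-V/def2-TZVP//B3LYP-D3(BJ)/def2-SVP in the gas phase for the 3-fluorophenyl member, 15.7 kcal/mol, is lower than that for the cyclobutyl member, 17.7 kcal/mol. As for the size of the gap, the blind forecast of 3.0 kcal/mol for the gap by which the 3-fluorophenyl member would lie below the other, both barriers taken in electronic energy above the separated molecules at ωB97M-V/def2-TZVP//B3LYP-D3(BJ)/def2-SVP in the gas phase, came out 1.0 kcal/mol too large, which counts as a hit. In the calculation, the barrier in electronic energy above the separated molecules at ωB97M-V/def2-TZVP//B3LYP-D3(BJ)/def2-SVP in the gas phase of the 3-fluorophenyl member lies 2.0 kcal/mol below that of the cyclobutyl member.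

Now let us go through the two transition states bond by bond, and you can judge them for yourself. Begin at the carbon that carries the varied group. There, O7-C8 at the transition state of the 3-fluorophenyl member, 2.46 Å, is longer than that bond at the transition state of the cyclobutyl member, 2.30 Å. Then go to the methylene end of the alkene, where C2-C6 at the transition state of the 3-fluorophenyl member, 2.11 Å, is shorter than that bond at the transition state of the cyclobutyl member, 2.18 Å.

To follow how far each bond has come, take one convention: the bond orders are of Wiberg's kind, in the IAO basis, at B3LYP-D3(BJ)/def2-SVP. The mean share of their change in bond order that the two forming bonds have made at the transition state of the cyclobutyl member, 33%, and that at the transition state of the 3-fluorophenyl member, 33%, are about the same. At the transition state of the 3-fluorophenyl member, C2-C6 is further along than O7-C8. How evenly do the two bonds change? The synchronicity at the transition state of the cyclobutyl member, 0.80, is larger than that at the transition state of the 3-fluorophenyl member, 0.62. Where on the path do the saddle points stand? The transition state is early in both members. And where does the step end? The reaction energy in electronic energy between the separate, relaxed molecules of the two sides at ωB97M-V/def2-TZVP//B3LYP-D3(BJ)/def2-SVP in the gas phase for the 3-fluorophenyl member, -36.0 kcal/mol, is higher than that for the cyclobutyl member, -39.0 kcal/mol. The step also has a second pair of barriers to look at: the barrier in electronic energy above the separated molecules at B3LYP-D3(BJ)/def2-SVP in the gas phase for the 3-fluorophenyl member, 4.0 kcal/mol, is lower than that for the cyclobutyl member, 6.7 kcal/mol.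

Does the C2-C6 distance at the transition state go along with the barrier in this pair?

In this pair the lower barrier in electronic energy above the separated molecules at ωB97M-V/def2-TZVP//B3LYP-D3(BJ)/def2-SVP in the gas phase goes with the shorter C2-C6 distance at the transition state.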